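`C[BH-:1](C)[N+:7](c1ccccc1)=[CH2:3]`

H1-C3 has to be made and B1-H1 has to be broken, and at the start only the drawing is to be trusted: `C[BH-:1](C)[N+:7](c1ccccc1)=[CH2:3]>>C[B:1](C)[N:7](c1ccccc1)[CH3:3]`. Read it atom by atom. On the left, B1 carries two methyl groups, H1 and N7, and bears a negative formal charge. N7 carries a phenyl ring and B1, is joined to the methylene end C3 by a double bond, and bears a positive formal charge. On the right, the former H1 stands on C3, which is now a methyl group on N7. B1 keeps its two methyl groups and N7, carries no hydrogen, and neither B1 nor N7 bears a formal charge. C3-N7 drops to a single bond. The phenyl ring on N7 is drawn alike on both sides. H1 leaves B1 and ends on C3, two atoms linked through N7, and no other molecule stands on either side of the arrow.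

As drawn, from left to right, this step is a hydride shift from boron to carbon in the Lewis adduct of a borane and an imine. The step starts from the Lewis adduct of the borane and the imine, and the B-N bond stays; this calculation treats that adduct alone, in the gas phase.

Before any number is accepted, its terms need fixing. What follows is electronic energy at B3LYP-D3(BJ)/def2-SVP in the gas phase wherever nothing else is named, with each barrier counted from the minimum at the reactant end of the path. Bond orders are Wiberg bond orders in the IAO basis.

H1 is the one atom that changes partners, and its two bonds are the ones to check. Near the start of the stretch in which the bonds change, how long are H1-C3 and B1-H1, and where does the energy stand? 2% into the stretch of the path in which the bonds change, the electronic energy at B3LYP-D3(BJ)/def2-SVP in the gas phase stands at 22.7 kcal/mol above the minimum at the reactant end of the path; H1-C3 is 2.14 Å long (bond order 0.04), B1-H1 is 1.24 Å long (0.87).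

Where does the transition state lie on the way H1 takes from B1 to C3? The transition state comes at 20% of the stretch of the path in which the bonds change. How high does the saddle point for H1 stand? The calculation gives a barrier of 24.0 kcal/mol in electronic energy above the minimum at the reactant end of the path at B3LYP-D3(BJ)/def2-SVP in the gas phase. Beside it stands a barrier of 24.9 kcal/mol in electronic energy above the minimum at the reactant end of the path at ωB97M-V/def2-TZVP//B3LYP-D3(BJ)/def2-SVP in the gas phase. How far have the bond changes around H1 come there? Judged by how far the bond changes have come at the transition state, 14% on average (under 40% early, over 60% late), the transition state is early; the per cent of the stretch says where it lies on the way, which is another measure.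

C3 is the atom to press next. Past the transition state, how long are H1-C3 and B1-H1, and where does the energy stand? 77% into the stretch of the path in which the bonds change, the electronic energy at B3LYP-D3(BJ)/def2-SVP in the gas phase stands at 2.5 kcal/mol below the minimum at the reactant end of the path; H1-C3 is 1.15 Å long (bond order 0.78), B1-H1 is 1.71 Å long (0.13). At 77% of that stretch the path is not yet at its end: the energy there lies 35.9 kcal/mol above the minimum at the product end of the path. The calculation finds a reaction energy of -38.4 kcal/mol in electronic energy between the minima at the two ends of the path at B3LYP-D3(BJ)/def2-SVP in the gas phase.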